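The molecule is a fused bicycle, a pyrrolidine ring and a piperidinone ring sharing one carbon-carbon bond: `C[C@@]12CCN(Cc3ccccc3)[C@@H]1[CH2:1][N:7]([C:6](=[O:2])[O:5][C:4](C)(C)C)[CH2:3]C2=O`. The neural network potential OrbMol v2 produced both geometries and energies. One end of the shared bond is a quaternary carbon that bears a methyl group and is bonded to the ketone carbon. The other end carries hydrogen and is bonded to the pyrrolidine nitrogen, which holds a benzyl group, and to C1. Within the piperidinone ring, N7 is bonded to C1 and C3, and outside the ring it is bonded to C6. C6 carries the carbonyl oxygen O2 and the oxygen O5, and O5 leads on to C4, the centre of a tert-butyl group.

The step is a turn about the bond from carbon to nitrogen of a carbamate. The moving unit is the whole carbamate group, from O2 and O5 out to the tert-butyl group, and it swings about C6-N7 against the ring. C1 and C3 flank N7, and they differ in their neighbours: C3 is bonded to the ketone carbon, C1 to the ring-fusion carbon that carries hydrogen. The drawing gives the connections and leaves the shape open. Which flank faces O2 at each end of the motion? What happens to C6-N7 and to the geometry at N7 on the way over? Does the far end of the carbamate take part? How much energy does the passage take, and do the ends lie level?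

Before the turn C3 stands on the side of O2, and after the turn C1 does. The torsion O2-C6-N7-C3 is about 10° before the turn, 65° at the transition state and about -170° after the turn. The torsion angle O2-C6-N7-C1 is about 165° before the turn, -57° at the transition state and about -10° after the turn. At the transition state C3 and C1 straddle the carbonyl plane and lean toward O2.

The bonds at the moving centre answer the second question. At the transition state C6-N7 comes to 1.43 Å; it is 1.36 Å before the turn and 1.36 Å after the turn. The sum of the three bond angles at N7 reads about 330° at the saddle point, against 356° before the turn and 357° after the turn. At the transition state C6-O2 comes to 1.20 Å; it is 1.21 Å before the turn and 1.21 Å after the turn. Before the turn C6-O5 is 1.34 Å, at the saddle point 1.33 Å, after the turn 1.35 Å. The departure from flat about O5-C6 keeps the value about 0° from start to end.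

The energies come last. Gas-phase electronic energy is meant, counted from the first minimum, except where stated. The turn meets a barrier of 16.0 kcal/mol in electronic energy. The path was traced from a single starting conformer. The same saddle point gives 14.6 kcal/mol in electronic energy for the reverse step. The end lies 1.4 kcal/mol above the start in electronic energy. In free energy at 298 K, end minus start is 0.8 kcal/mol. The thermal treatment yields a free energy barrier of 15.9 kcal/mol at 298 K (low modes treated after Grimme). All of these values rest on one calculation. The potential aims to copy ωB97M-V/def2-TZVPD. The path traced here is one route for the turn. Just one of the two ways over the top was followed.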